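This case turns on which end of one molecule meets which end of the other. The azide `CN=[N+]=[N-]` and the alkyne `C#Cc1cccc(OC)c1` each offer two reacting atoms, and the two atoms of each pair are distinct as drawn. In the labelled azide `C[N:4]=[N+:2]=[N-:7]`, the methyl group sits on N4, N2 is the central nitrogen with its formal positive charge, and N7 is the terminal nitrogen, which carries the formal negative charge and bears no group. In the labelled alkyne `COc1cccc([C:1]#[CH:3])c1`, C1 bears the aryl ring, whose methoxy group stands meta to the triple bond, and C3 bears a hydrogen.

Joining the molecules requires two new nitrogen-carbon bonds, one at each end of the chain of three nitrogens, and there are two ways of pairing the atoms. The pairing that places the substituted carbon at the terminal nitrogen is drawn as `C[N:4]=[N+:2]=[N-:7].COc1cccc([C:1]#[CH:3])c1>>COc1cccc(-[c:1]2[n:7][n:2][n:4](C)[cH:3]2)c1`: N4-C3 forms and N7-C1 forms, giving `COc1cccc(-[c:1]2[cH:3][n:4](C)[n:2][n:7]2)c1`. In this product the methyl group on N4 stands next to C3, which keeps its hydrogen. The pairing that places the substituted carbon at the substituted nitrogen is drawn as `C[N:4]=[N+:2]=[N-:7].COc1cccc([C:1]#[CH:3])c1>>COc1cccc(-[c:1]2[n:4](C)[n:2][n:7][cH:3]2)c1`: N4-C1 forms and N7-C3 forms, giving `COc1cccc(-[c:1]2[cH:3][n:7][n:2][n:4]2C)c1`. Here N4 and C1 are neighbours in the ring, with the methyl group and the aryl ring on adjacent atoms. The two products are isomers, each with a ring of five atoms, and they differ in where the two groups stand. In both paths the reacting atoms form a ring of five atoms at the transition state.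

The forecaster reasoned that the mild polarisation of the two molecules would pair N7 with C3 and N4 with C1. The forecaster thought that this pairing would give a slight edge to the path joining C1 to N4. The forecaster argued that the methyl group and aryl ring on adjacent atoms would bring a small penalty on that same path. Both influences should be weak, and the forecaster expected that the two barriers would lie very close together.

Unless the sentence names something else, read every energy as electronic energy at ωB97M-V/def2-TZVP on geometries from B3LYP-D3(BJ)/def2-SVP in the gas phase and every barrier as measured from the separated molecules. The blind forecast that the two barriers would come out about the same does not hold: the barrier in electronic energy above the separated molecules at ωB97M-V/def2-TZVP//B3LYP-D3(BJ)/def2-SVP in the gas phase on the substituted carbon at substituted nitrogen path, 18.7 kcal/mol, is lower than that on the substituted carbon at terminal nitrogen path, 20.5 kcal/mol. As for the size of the separation, the blind forecast of 0.7 kcal/mol for the gap between the two barriers in electronic energy above the separated molecules at ωB97M-V/def2-TZVP//B3LYP-D3(BJ)/def2-SVP in the gas phase came out 1.1 kcal/mol too small.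

What do the two transition states look like in their forming bonds? The bond orders are of Wiberg's kind, in the IAO basis, at B3LYP-D3(BJ)/def2-SVP. Two new bonds are under way at each saddle point. N4-C3 has made 23% of its change in bond order at the transition state of the substituted carbon at terminal nitrogen path, and N7-C1 has made 20% of its change in bond order. At the transition state of the substituted carbon at terminal nitrogen path, N4-C3 and N7-C1 are about equally far along. On the other pairing, N4-C1 has made 20% of its change in bond order at the transition state of the substituted carbon at substituted nitrogen path, and N7-C3 has made 24% of its change in bond order. N7-C3 and N4-C1 are about equally far along at the transition state of the substituted carbon at substituted nitrogen path.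

Where do these saddle points stand on the way from reactants to products, and how do the two paths compare in their bond changes? The transition state is early in both paths, and the two paths are about the same in the mean share of their change in bond order that the two forming bonds have made and the synchronicity, all at the transition state.

The heights of the two saddle points can now be set beside these bond changes. The barrier in electronic energy above the separated molecules at ωB97M-V/def2-TZVP//B3LYP-D3(BJ)/def2-SVP in the gas phase of the substituted carbon at terminal nitrogen path lies 1.8 kcal/mol above that of the substituted carbon at substituted nitrogen path. The substituted carbon at substituted nitrogen path is favoured over the substituted carbon at terminal nitrogen path, of the paths computed.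

At the far side of the two paths stand the isomeric products, and the reaction energy in electronic energy between the separate, relaxed molecules of the two sides at ωB97M-V/def2-TZVP//B3LYP-D3(BJ)/def2-SVP in the gas phase on the substituted carbon at substituted nitrogen path, -74.9 kcal/mol, is higher than that on the substituted carbon at terminal nitrogen path, -76.5 kcal/mol. The two saddle points may be set side by side once more, and the barrier in electronic energy above the separated molecules at B3LYP-D3(BJ)/def2-SVP in the gas phase on the substituted carbon at terminal nitrogen path, 14.9 kcal/mol, is higher than that on the substituted carbon at substituted nitrogen path, 13.2 kcal/mol.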